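How far along its path does the saddle point of the step `C[Si](C)(C)[C:7]1=[CH:6][CH2:4][S:5](=O)(=O)[C@H:3]1C>>C[Si](C)(C)/[C:7](=[CH:3]\C)[CH:6]=[CH2:4].O=[S:5]=O` lie, how does that go with the reaction energy, and does this step go with its class?

The bonds to be broken are C3-S5 and C4-S5, and no bond forms between atoms that start apart. The step drawn here, read from left to right, is a cheletropic loss of sulfur dioxide from a 3-sulfolene to a diene.

The answer starts from the structures. The ring of the reactant has five members: the four carbon atoms C3, C7, C6 and C4, and the sulfur atom S5. S5 is bonded to C3 and C4 in the ring and carries two oxygen atoms by double bonds. The one double bond of the ring joins C7 and C6.

In the step, C3-S5 breaks and C4-S5 breaks. S5 leaves the ring with both its oxygen atoms as sulfur dioxide, the smaller of the two products. The four carbon atoms stay joined as an open chain in the order C3, C7, C6, C4, and the bonding along that chain is rearranged. C3-C7 rises to a double bond. C6-C4 rises to a double bond. C7-C6 drops to a single bond. The chain is therefore the diene of the class, with its two double bonds joined by C7-C6.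

The reacting atoms bear different groups as drawn. C3 carries a methyl group and one hydrogen, and it is a stereocentre in the reactant. In the product it is a carbon of a double bond, with the methyl group and the hydrogen still on it. C4 carries two hydrogens on both sides of the arrow and becomes the methylene end of the diene. C7, next to C3 in the ring, carries a trimethylsilyl group, which stays on it and ends up on an inner carbon of the diene. C6 carries one hydrogen and is the other inner carbon. The two carbon atoms that part from S5 therefore differ: C3 has the methyl group and stands next to the silyl-bearing C7, and C4 has neither.

Energies are electronic, at B3LYP-D3(BJ)/def2-SVP in the gas phase, counted from the minimum at the reactant end of the path; how far a bond has come means the share made of its change in Wiberg bond order between the path's two ends. This step's barrier is 19.9 kcal/mol and its reaction energy +2.4 kcal/mol. At the saddle point C3-S5 measures 2.23 Å (bond order 0.38) and C4-S5 measures 2.41 Å (bond order 0.30). The 408 steps of its class, computed alike, have a median of 54% for how far the two breaking bonds have come at the saddle point, and eight of ten lie between 50% and 58%; here it is 56% on the mean: this step lies inside that span. Up to a reaction energy of +1.1 kcal/mol, their median, these steps make up the half with the lower reaction energies, with saddle points at a median of 54%; the other half at 55%: within a point of each other: in this class the two halves do not part; this step is of the half with the higher reaction energies. Taken class by class, 87 classes computed alike: the classes' saddle points lie at a median of 27% in the third with the most downhill median reaction energies (-107.9 kcal/mol to -31.5 kcal/mol), 39% in the middle third, 51% in the third at the uphill end (-9.5 kcal/mol to +39.7 kcal/mol); this step's class, at +1.1 kcal/mol, belongs to the last third; for related steps textbooks know this direction, the more downhill the earlier the saddle point, as the Hammond postulate. On a next step of this step's class allow for 4 points to either side of the class's median: eight of ten or more of its steps lie within that. With the geometries unchanged, a better level, ωB97M-V/def2-TZVP, gives this step a barrier of 34.4 kcal/mol and a reaction energy of +16.4 kcal/mol. At ωB97M-V/def2-TZVP the median reaction energy for this step's class would be about +14 kcal/mol in place of +1.1 kcal/mol.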